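Note to self: start at the reacting atoms of `CC(=O)OCc1ccc(-[c:2]2[n:6][s:9][c:5](=O)[o:3]2)o1`. C2 carries the furan ring directly, through one of the two furan carbons that flank the furan oxygen. The other flanking carbon carries a methylene group, and that methylene bears the ester group through its single-bonded oxygen. So the path from the ester group to C2 runs through the furan. C5 is the carbonyl carbon of the heterocycle: it has an exocyclic oxygen on it, and its neighbours in the ring are O3 and S9. N6 and S9 carry no substituent: N6 is joined to C2 and S9, and S9 to N6 and C5. O3 links C2 and C5. None of C2, N6, S9, C5 and O3 bears a hydrogen.

The step as drawn: `CC(=O)OCc1ccc(-[c:2]2[n:6][s:9][c:5](=O)[o:3]2)o1>>CC(=O)OCc1ccc([C:2]#[N+:6][S-:9])o1.O=[C:5]=[O:3]`.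

The step drawn here, read from left to right, is a loss of carbon dioxide from a 1,3,4-oxathiazol-2-one to a nitrile sulfide.

Now the bookkeeping. The heterocycle is a five-membered ring, and the furan is one too. Two bonds break, C2-O3 and S9-C5. Cutting those two splits the heterocycle into two fragments: one holds C2, N6 and S9 and stays tied to the furan, the other holds C5, O3 and the exocyclic oxygen. No pair of atoms that starts apart ends up joined, so this step has no new bond to track. C5-O3 rises to a double bond, which gives `O=[C:5]=[O:3]`, with C5 double-bonded to both of its oxygens. C2-N6 is drawn as a triple bond in `CC(=O)OCc1ccc([C:2]#[N+:6][S-:9])o1`, with a formal plus on N6 and a formal minus on S9. The nitrogen-sulfur bond is there on both sides of the arrow. The reactant is drawn with no formal charges, and the two charges of the nitrile sulfide cancel. The furan, the methylene group and the ester group come through as drawn, with C2 still attached to the furan. Worth keeping straight: C2-O3 is a carbon-oxygen bond, S9-C5 is a carbon-sulfur bond, and the two share no atom.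

At B3LYP-D3(BJ)/def2-SVP in the gas phase: electronic energies, counted from the minimum at the reactant end of the path; a bond's progress is the share made of its change in Wiberg bond order between the path's two ends. The step has a barrier of 35.1 kcal/mol and a reaction energy of +7.6 kcal/mol. The saddle point has C2-O3 at 2.03 Å (bond order 0.28) and S9-C5 at 2.22 Å (bond order 0.51). The 201 steps of its class, computed alike, have a median of 62% for how far the two breaking bonds have come at the saddle point, and eight of ten lie between 61% and 63%; here it is 62% on the mean: this step lies at that median. Cut in two at their median reaction energy, +8.4 kcal/mol, these steps stand so: the less uphill half has its saddle points at a median of 62%, the other half at 62%: within a point of each other: in this class the two halves do not part; this step is of the less uphill half. Three classes, computed alike and ordered by their median reaction energies, each with that median and, behind it, the median of how far the bonds have come at its saddle points: 55 steps of the kind a 1,3-dipolar cycloaddition of a nitrile sulfide to a nitrile: -51.7 kcal/mol, 20%; 57 steps of the kind a 1,3-dipolar cycloaddition of a nitrone to a nitrile: -16.6 kcal/mol, 40%; this step's own class, 201 steps: +8.4 kcal/mol, 62%. Over the steps of this step's class the bond in C2-O3's place is the further along at the saddle point in 100 of every 100, the one in S9-C5's place in 0; in 0 the two are level or no call can be made; in this step C2-O3 is the further along. Within one point of the median of this step's class: there lie eight of ten or more of its steps, and so much a next step of the class has to allow for. With the geometries unchanged, a better level, ωB97M-V/def2-TZVP, gives this step a barrier of 43.4 kcal/mol and a reaction energy of +17.7 kcal/mol. At ωB97M-V/def2-TZVP the median reaction energy for this step's class would be about +17 kcal/mol in place of +8.4 kcal/mol.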